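What changes at the reacting atoms of this step, and how far apart do its two barriers lie?

Start with the groups on the reacting atoms, as the reaction is drawn: `C1CC1C[S@@H+:9][SiH2-:5]>>C1CC1C[S:9][SiH3:5]`. The step drawn here, read from left to right, is a shift of a hydrogen from sulfur to silicon in the Lewis adduct of a silylene with a single thiol molecule, the second half of the insertion into the S-H bond, computed in the gas phase. In the reactant, S9 carries three substituents: H9, Si5 and a cyclopropylmethyl group, whose methylene carbon is the atom bonded to sulfur. The cyclopropane ring is attached to that methylene carbon. H9 is the one hydrogen on S9, and S9 bears the formal positive charge. Si5 bears the formal negative charge and two hydrogens of its own, and S9 is its only other neighbour. In this step one bond breaks and one forms, both at H9: S9-H9 breaks and Si5-H9 forms. In the product, Si5 bears three hydrogens, S9 bears the silicon and the methylene carbon, and neither atom carries a formal charge.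

The two barriers told here count from the reactant at its lowest located minimum; in this class one molecule passes through the saddle point; all at B3LYP-D3(BJ)/def2-SVP, geometries and harmonic frequencies too, as an ideal gas at 298.15 K and 1 atm. The Gibbs free energy of activation is the electronic barrier plus the changes in zero-point energy and thermal enthalpy, plus the entropy term, which is minus the temperature times the change in entropy. A barrier of 14.2 kcal/mol in free energy stands beside this step's electronic barrier of 16.5 kcal/mol: the correction is -2.3 kcal/mol. Counted over 141 of the class's steps, the correction has a median of -2.2 kcal/mol; the middle four fifths reach from -2.8 kcal/mol to -1.7 kcal/mol; the step told here lies inside that range. The class's lesson for a further step: electronic barrier less 2.2 kcal/mol for the barrier in free energy; a margin of 0.6 kcal/mol covered at least four in five counted steps. Here: 16.5 kcal/mol less 2.2 kcal/mol leaves 14.3 kcal/mol, against 14.2 kcal/mol computed: 0.1 kcal/mol apart, inside the margin.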